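Student: Which bonds have to be made and which have to go in `C/[N+:6]([O-:7])=[CH:9]/c1ccc(Cl)cc1.C/[CH:2]=[CH:5]/C=O>>C[N:6]1[O:7][C@H:2](C)[C@@H:5](C=O)[C@H:9]1c1ccc(Cl)cc1`, and what does each molecule bring to the step?

Tutor: Two bonds have to be made, C9-C5 and O7-C2, and each of them joins one molecule to the other. As drawn, from left to right, this step is a 1,3-dipolar cycloaddition of a nitrone to an alkene. No pair of atoms comes apart in the drawing. What goes is the double bond in each partner: C9-N6 drops to a single bond, and C5-C2 drops to a single bond.

Take the nitrone on the left. N6 carries a methyl group and a formal positive charge, and O7, singly bonded to N6, carries a formal negative charge. C9, at the far end of the double bond from N6, bears one hydrogen and a para-chlorophenyl ring.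

The molecule on the right is a four-carbon aldehyde. C2 bears a methyl group and one hydrogen, C5 bears a formyl group and one hydrogen, and the methyl and formyl groups stand trans across the double bond as drawn.

On the product side there is one molecule, built around a saturated five-membered ring that runs N6, O7, C2, C5, C9 and back to N6, with nitrogen and oxygen as neighbours. The formal charges are gone. The oxygen end of the nitrone has joined the methyl-bearing carbon, and its carbon end has joined the formyl-bearing carbon. C2, C5 and C9 are stereocentres, each drawn with a defined configuration.

The comparison is of electronic energies in the gas phase; both levels are run on one set of geometries, from B3LYP-D3(BJ)/def2-SVP; each reaction energy is taken between the separate, relaxed molecules of the two sides. The reaction energy of this step is -22.9 kcal/mol at M06-2X/def2-TZVP, -25.5 kcal/mol at ωB97M-V/def2-TZVP: the reaction energy shifts by -2.6 kcal/mol. Over 482 counted steps of this class, the shift has a median of -1.6 kcal/mol, eight of ten from -2.5 kcal/mol to -0.8 kcal/mol; this step, one of those counted, lies under that span. As to a further step of the class, the estimate of the reaction energy at ωB97M-V/def2-TZVP is the value at M06-2X/def2-TZVP less 1.6 kcal/mol, give or take 0.9 kcal/mol, that span's farthest reach from its median; it is the shift's spread that the margin measures: how near either level comes to the true value is another matter. Applied to this step, the rule turns -22.9 kcal/mol into -24.5 kcal/mol (less 1.6 kcal/mol); at ωB97M-V/def2-TZVP the calculation gives -25.5 kcal/mol, 1.0 kcal/mol away, outside the margin.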